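`CCOC(=O)[C@H:1]([CH:6]=[CH2:8])[N+:2](C)(C)[O-:3]`

The stereocentre C1 carries an ethyl ester group, the nitrogen N2 and a carbon-carbon double bond that runs from C6 to the methylene end C8. N2 bears two methyl groups and the oxide oxygen O3, with a formal positive charge on N2 and a formal negative charge on O3. The drawn step is `CCOC(=O)[C@H:1]([CH:6]=[CH2:8])[N+:2](C)(C)[O-:3]>>CCOC(=O)/[CH:1]=[CH:6]\[CH2:8][O:3][N:2](C)C`. The step drawn here, read from left to right, is a [2,3]-Meisenheimer rearrangement of an allylic amine oxide. The drawing demands four changes: C8-O3 forms, C1-N2 breaks, C6-C1 rises to a double bond and C8-C6 drops to a single bond.

From the structures one would expect the ester group on C1 to take up the negative charge that should build on the allyl fragment as the carbon-nitrogen bond lengthens. The forecaster reasoned that cleavage should therefore run ahead of ring closure. The forecaster argued that the ester should also lower the barrier. The forecaster expected the carbon-nitrogen bond to be stretched well beyond its normal length at the transition state. The forming carbon-oxygen bond was expected to be still relatively long there, since the oxide oxygen would need to go only partway to its final distance.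

The search starts from the bond that must break: the reactant has a C1-N2 distance of 1.58 Å at the reactant end of the path. The saddle point has the s-cis shape, with the oxygen of the ester carbonyl on the same side of its bond to C1 as the forming double bond C6-C1. This optimised structure shows lengths of 2.71 Å for C8-O3 and 1.90 Å for C1-N2 at the transition state. The forecast of 2.05 Å for C8-O3 proved 0.66 Å too short. The forecast of 2.20 Å for C1-N2 proved 0.30 Å too long. For scale, the product has a C8-O3 distance of 1.43 Å at the product end of the path.

Distances alone leave the progress of each bond open, and bond orders supply a common measure. The charges are IAO charges and the bond orders are of Wiberg's kind, in the IAO basis, at B3LYP-D3(BJ)/def2-SVP. How far has each bond come at the saddle point? The structure has C8-O3 with a bond order of 0.09 at the transition state and C1-N2 with a bond order of 0.54. Along the carbon chain, the same structure has C6-C1 with a bond order of 1.13 and C8-C6 with a bond order of 1.83. C8-O3 has covered 7% of the way to its product bond order, and C1-N2 has covered 36% of the way to its product bond order. The blind forecast that C1-N2 would be further along than C8-O3 at the transition state holds: at the transition state, C1-N2 is further along than C8-O3. Where does this place the saddle point between reactant and product? The two forming and breaking bonds have made 22% of their change in bond order on average at the transition state, and the transition state is early.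

How high is the climb to this structure? Unless the sentence names something else, read every energy as electronic energy at ωB97M-V/def2-TZVP on geometries from B3LYP-D3(BJ)/def2-SVP in the gas phase and every barrier as measured from the reactant at its lowest located minimum. The calculation gives a barrier that comes to 15.0 kcal/mol in electronic energy above the reactant at its lowest located minimum at ωB97M-V/def2-TZVP//B3LYP-D3(BJ)/def2-SVP in the gas phase. The blind forecast of 21.0 kcal/mol for the barrier in electronic energy above the reactant at its lowest located minimum at ωB97M-V/def2-TZVP//B3LYP-D3(BJ)/def2-SVP in the gas phase proved 6.0 kcal/mol too high. Where does the step end? The path closes with a reaction energy of -15.4 kcal/mol in electronic energy between the reactant and the product, each at its lowest located minimum at ωB97M-V/def2-TZVP//B3LYP-D3(BJ)/def2-SVP in the gas phase.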